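`Cc1ccc(/[CH:4]=[CH:8]/[CH2:2][N:7]=[N+:5]=[N-:1])cc1`

Bonds to be made, bonds to be broken: for N1-C4 and N7-C2, read the answer off the reaction `Cc1ccc(/[CH:4]=[CH:8]/[CH2:2][N:7]=[N+:5]=[N-:1])cc1>>Cc1ccc([C@H:4]([CH:8]=[CH2:2])[N:1]=[N+:5]=[N-:7])cc1`. The step drawn here, read from left to right, is a [3,3]-sigmatropic shift of an allylic azide (Winstein rearrangement).

Take the left side with me. You have a benzene ring with a methyl group on one ring carbon and, para to that methyl group, a ring carbon joined to C4. C4 carries one hydrogen and stands double-bonded to C8, which also carries one hydrogen. C8 is joined to C2, a methylene carbon, and C2 holds the azide through N7. Walk along the azide and you pass N7, then the central N5 with its formal positive charge, then the terminal N1 with its formal negative charge.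

What has to happen to these atoms? The terminal nitrogen N1 reaches C4, the carbon that bears the methylphenyl ring, and the new bond N1-C4 forms. At the other end of the chain, N7-C2 breaks. Between them, C2-C8 rises to a double bond and C8-C4 drops to a single bond.

And the nitrogens? In both drawings N5 stands double-bonded to N1 and to N7, with its formal positive charge in place. What differs is the attachment: on the right side N1 is the nitrogen bonded to carbon, and N7 is the terminal nitrogen with the formal negative charge.

Now read the right side on its own. C4 has four different neighbours: one hydrogen, the methylphenyl ring, N1 of the azide and C8. It is drawn as a stereocentre. C8 keeps its one hydrogen and stands double-bonded to C2, and C2 is now a terminal methylene carbon. The azide has moved across the three-carbon chain, from C2 to C4, and its nitrogens have swapped ends.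

What sits at the reacting atoms, then? On C4 there is the methylphenyl ring and one hydrogen, on C8 one hydrogen, and on C2 two hydrogens alongside the azide of the left side. The methyl group stands on the benzene ring, para to the chain.

Counted from the minimum at the reactant end of the path, the energies are electronic, at B3LYP-D3(BJ)/def2-SVP in the gas phase; how far a bond has come is measured by the share made of its change in Wiberg bond order from end to end of the path. The step has a barrier of 25.0 kcal/mol and a reaction energy of +4.7 kcal/mol. At the saddle point N1-C4 measures 2.15 Å (bond order 0.33) and N7-C2 measures 2.27 Å (bond order 0.27). 54%: so far, on the mean, the two forming and breaking bonds have come at the saddle point; over 47 steps of the class, computed alike, the median is 53%, and the middle eight tenths run from 50% to 54%: this step lies at the upper edge of that span, within a point of its end. Of these steps the half with a reaction energy of +3.7 kcal/mol or under has its saddle points at a median of 50%, the other half at 54%: in this class the bonds have come less far at the saddle points of the less uphill steps; this step is of the more uphill half. From class to class: of the 154 classes computed alike, the third whose median reaction energies are the most downhill (-108.0 kcal/mol to -35.0 kcal/mol) has its classes' saddle points at a median of 26%, the middle third 39%, the third at the uphill end (-10.0 kcal/mol to +38.3 kcal/mol) 51%; this step's class, at +3.7 kcal/mol, is of the last third; for related steps textbooks know this direction, the more downhill the earlier the saddle point, as the Hammond postulate. In 0 of every 100 steps of this step's class the bond that stands in N1-C4's place is further along at the saddle point than the one in N7-C2's, in 94 the other way round; in 6 the two are level or no call can be made; in this step N7-C2 is the further along. On a next step of this step's class allow for 3 points to either side of the class's median: eight of ten or more of its steps lie within that; less far the less uphill that next step is.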